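`CC(C)OC(=O)[CH:8]=[CH2:2].C[C:10](=[O:9])[O:5][OH:6]`

Five bonds have to be dealt with by label. C2-O6 forms, C8-O6 forms and H6-O9 forms; O6-H6 breaks and O6-O5 breaks. The whole change is written `CC(C)OC(=O)[CH:8]=[CH2:2].C[C:10](=[O:9])[O:5][OH:6]>>CC(C)OC(=O)[C@@H:8]1[CH2:2][O:6]1.C[C:10]([OH:9])=[O:5]`.

What do the drawn structures say about these atoms? In the acrylate `CC(C)OC(=O)[CH:8]=[CH2:2]`, C2 is the methylene end of the alkene, and C8 is the carbon that carries the isopropyl ester group. In the peracid `C[C:10](=[O:9])[O:5][OH:6]`, O6 is the outer oxygen of the peroxide unit. It holds H6 on one side and O5 on the other, and O5 is joined to the carbonyl carbon C10, whose double-bonded oxygen is O9. In the product `CC(C)OC(=O)[C@@H:8]1[CH2:2][O:6]1`, O6 bridges C2 and C8, so a three-membered ring has closed. The acid `C[C:10]([OH:9])=[O:5]` now carries the former H6 on O9.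

That leaves several things open. Where do the atoms stand near the start of the stretch in which the bonds change? Where on that stretch does the transition state lie, and how high is it? Do the two bonds from carbon to O6 change together or one after the other? And when does H6 cross over to O9?

Two conventions are needed before any of this can be answered. For the energies, barriers are counted from the complex of the two partners; unless something else is named they are given in electronic energy, in the gas phase, at B3LYP-D3(BJ)/def2-SVP. For the bonds, the charges are IAO charges and the bond orders are of Wiberg's kind, in the IAO basis.

The place to start looking is O6 and its four neighbours: the two alkene carbons, H6 and O5. In the calculation, at 5% of the stretch of the path in which the bonds change the electronic energy at B3LYP-D3(BJ)/def2-SVP in the gas phase is 12.5 kcal/mol above the complex of the two partners, with C2-O6 at 2.28 Å (bond order 0.08), C8-O6 at 2.50 Å (0.05), H6-O9 at 1.70 Å (0.11), O6-H6 at 1.00 Å (0.74), O6-O5 at 1.47 Å (0.91).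

Where is the top of the path? According to the computed profile, the transition state lies at 44% of the stretch of the path in which the bonds change. The acrylate's carbonyl group there is s-cis to the reacting C2-C8 double bond, and judged by how far the bond changes have come, the transition state is early.

How high is that top? The path itself shows a 24.0 kcal/mol barrier in electronic energy above the complex of the two partners at B3LYP-D3(BJ)/def2-SVP in the gas phase. A single-point energy on the same geometry yields a 32.8 kcal/mol barrier in electronic energy above the complex of the two partners at ωB97M-V/def2-TZVP//B3LYP-D3(BJ)/def2-SVP in the gas phase.

Is there any resting place between the two ends? On this the computed profile is plain: the path runs in one stage.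

Now the two carbon ends of the alkene, which differ in what they carry. Which of their bonds to O6 moves along the path sooner? As for the sequence, along the path C8-O6 lags behind C2-O6.

The peroxide bond is the next to ask about, set against the same ring bond. Here along the path C8-O6 lags behind O6-O5.

What of the hydrogen? It has one bond to give up and one to take on. For this pair, along the path H6-O9 and O6-H6 change together. Set against the peroxide bond, along the path O6-H6 lags behind O6-O5.

The last thing to look at lies beyond the top, where H6 sits between O6 and O9 and the ring is closing at C8. In the computed path, at 76% of the stretch of the path in which the bonds change the electronic energy at B3LYP-D3(BJ)/def2-SVP in the gas phase is 11.2 kcal/mol above the complex of the two partners, with C2-O6 at 1.55 Å (bond order 0.82), C8-O6 at 1.91 Å (0.56), H6-O9 at 1.41 Å (0.33), O6-H6 at 1.14 Å (0.52), O6-O5 at 2.11 Å (0.18).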